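`[H]/[N:8]=[C:3](\O)C/[CH:9]=[CH:5]/C`

At the saddle point the reacting atoms C3, N8, C5 and C9 form a ring of four atoms, and every bond that changes lies within it. The reactant `[H]/[N:8]=[C:3](\O)C/[CH:9]=[CH:5]/C` carries an imine-type double bond between C3 and N8, with a hydroxyl group on C3, and a methylene group links C3 to the alkene carbon C9. C9 is doubly bonded to C5, which bears a methyl group. In the product `C[C@H:5]1[NH:8][C@:3]2(O)C[C@@H:9]21` two new bonds are present: C3-C9 forms and C5-N8 forms. The bond C3-N8 drops to a single bond, and C9-C5 drops to a single bond as well. As drawn, the product is bicyclic. C3, C9 and the methylene carbon make up a three-membered carbocycle, and a four-membered heterocycle containing the nitrogen shares one edge with it.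

The structures show what changes; they leave the energies open. How high is the saddle point above the reactant minimum, and where does the bicyclic minimum lie relative to the open chain? How far does each answer depend on the level at which the energy is evaluated? The saddle point and the minima on both sides were optimised at one level, and every other level enters as a single point on those structures. As for the convention, the level is B3LYP-D3(BJ)/def2-SVP in the gas phase and the energies are given in electronic energy, unless something else is named; a barrier is counted from the minimum at the reactant end of the path.

At the geometry's own level the calculation finds a barrier of 59.1 kcal/mol in electronic energy above the minimum at the reactant end of the path at B3LYP-D3(BJ)/def2-SVP in the gas phase. The product side comes with a reaction energy in electronic energy between the minima at the two ends of the path at B3LYP-D3(BJ)/def2-SVP in the gas phase that comes to 29.8 kcal/mol.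

The next level has the same name apart from the dispersion term. Here the step has a barrier of 60.5 kcal/mol in electronic energy above the minimum at the reactant end of the path at B3LYP/def2-SVP//B3LYP-D3(BJ)/def2-SVP in the gas phase. The effect of the correction is stated directly: at B3LYP-D3(BJ)/def2-SVP, in electronic energy, the D3(BJ) dispersion term lowers the barrier, counted from the minimum at the reactant end of the path, by 1.4 kcal/mol. For the two minima this level yields a reaction energy in electronic energy between the minima at the two ends of the path at B3LYP/def2-SVP//B3LYP-D3(BJ)/def2-SVP in the gas phase that comes to 30.8 kcal/mol.

Two further levels remain, each with another functional and another basis set. With the first of them the step is assigned a barrier of 60.9 kcal/mol in electronic energy above the minimum at the reactant end of the path at M06-2X/def2-TZVP//B3LYP-D3(BJ)/def2-SVP in the gas phase. Against the geometry's own level, going from B3LYP-D3(BJ)/def2-SVP to M06-2X/def2-TZVP//B3LYP-D3(BJ)/def2-SVP, in electronic energy in the gas phase, raises the barrier, counted from the minimum at the reactant end of the path, by 1.9 kcal/mol. The ends of the path are separated by a reaction energy in electronic energy between the minima at the two ends of the path at M06-2X/def2-TZVP//B3LYP-D3(BJ)/def2-SVP in the gas phase that comes to 26.6 kcal/mol.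

The remaining level returns a barrier of 59.5 kcal/mol in electronic energy above the minimum at the reactant end of the path at ωB97M-V/def2-TZVP//B3LYP-D3(BJ)/def2-SVP in the gas phase. Between the ends of the path it has a reaction energy in electronic energy between the minima at the two ends of the path at ωB97M-V/def2-TZVP//B3LYP-D3(BJ)/def2-SVP in the gas phase that comes to 27.3 kcal/mol. Set beside the starting value, going from B3LYP-D3(BJ)/def2-SVP to ωB97M-V/def2-TZVP//B3LYP-D3(BJ)/def2-SVP, in electronic energy in the gas phase, moves the barrier, counted from the minimum at the reactant end of the path, by 0.5 kcal/mol, which counts as about the same.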